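`CO[C:6](=[CH2:3])[O:1][CH2:5][C:8](C(F)(F)F)=[CH2:9]`

Two bonds carry this rearrangement: C3-C9 forms and O1-C5 breaks. Around them the drawn structures shuffle four others. C6-O1 rises to a double bond, which turns the ketene acetal carbon C6 into the carbonyl carbon of a methyl ester. C5-C8 rises to a double bond as well. C3-C6 drops to a single bond, and C8-C9 drops to a single bond. The starting material is `CO[C:6](=[CH2:3])[O:1][CH2:5][C:8](C(F)(F)F)=[CH2:9]` and what comes out is `CO[C:6]([CH2:3][CH2:9][C:8](C(F)(F)F)=[CH2:5])=[O:1]`.

Reading the labels round, C3, C6, O1, C5, C8 and C9 are the six atoms involved, with the trifluoromethyl group standing on C8 and the methoxy group on C6. At the saddle point the reacting atoms form a ring of six atoms, and its shape is a chair. It is all one molecule, so there is no second partner to bring in.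

What I want to know as a bench chemist is plain. How high is the hill? And when somebody quotes me a barrier for this step, which number is meant?

A convention has to be fixed before any energy is named: energies are given in electronic energy at ωB97M-V/def2-TZVP//B3LYP-D3(BJ)/def2-SVP in the gas phase, unless something else is named, and a barrier is counted from the reactant at its lowest located minimum. With that settled, the calculation finds a 22.5 kcal/mol barrier in electronic energy above the reactant at its lowest located minimum at ωB97M-V/def2-TZVP//B3LYP-D3(BJ)/def2-SVP in the gas phase.

From where is that counted? The flexible chain of the starting material has several resting shapes, and the one at which the path from the saddle point ends is a starting point of its own. Counting from there gives an 18.8 kcal/mol barrier in electronic energy above the minimum at the reactant end of the path at ωB97M-V/def2-TZVP//B3LYP-D3(BJ)/def2-SVP in the gas phase. Same saddle point, same method, another zero, another number.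

Next, what happens when the geometries are kept and only the method for the energy is changed? Side by side, the barrier in electronic energy above the reactant at its lowest located minimum in the gas phase, always with the saddle point and the minima on both sides as optimised at B3LYP-D3(BJ)/def2-SVP, comes to 18.5 kcal/mol at B3LYP-D3(BJ)/def2-SVP, 23.5 kcal/mol at M06-2X/def2-TZVP, 22.1 kcal/mol at ωB97X-D/6-311+G(d,p), 23.7 kcal/mol at ωB97X-D/def2-SVP and 22.5 kcal/mol at ωB97M-V/def2-TZVP.

Each of these can also be held against the method that supplied the geometries. For one of them, set against B3LYP-D3(BJ)/def2-SVP, M06-2X/def2-TZVP//B3LYP-D3(BJ)/def2-SVP raises the barrier, counted from the reactant at its lowest located minimum, by 4.9 kcal/mol, both in electronic energy in the gas phase. With another functional, set against B3LYP-D3(BJ)/def2-SVP, ωB97X-D/6-311+G(d,p)//B3LYP-D3(BJ)/def2-SVP raises the barrier, counted from the reactant at its lowest located minimum, by 3.5 kcal/mol, both in electronic energy in the gas phase. For that functional in the geometry's own basis set, set against B3LYP-D3(BJ)/def2-SVP, ωB97X-D/def2-SVP//B3LYP-D3(BJ)/def2-SVP raises the barrier, counted from the reactant at its lowest located minimum, by 5.2 kcal/mol, both in electronic energy in the gas phase.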